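Student: If I change the level of theory, what becomes of the barrier of this step?

Tutor: Read the drawing first: `Fc1c(F)c(F)c([C:4]#[N+:5][CH2-:8])c(F)c1F.CN(C)[C:6]#[N:1]>>CN(C)[C:6]1=[N:1][CH2:8][N:5]=[C:4]1c1c(F)c(F)c(F)c(F)c1F`. On the left, C4 carries a phenyl ring with five fluorine atoms, and a triple bond joins C4 to N5. N5 bears a formal positive charge and is bonded to C8, a methylene end with a formal negative charge. In the partner, C6 carries the dimethylamino group and a triple bond joins it to N1, the nitrogen of the cyano group.

Two bonds form, C4-C6 and C8-N1, so a ring closes. The ring of the product has five atoms: C4, C6, N1, C8 and N5. The step drawn here, read from left to right, is a 1,3-dipolar cycloaddition of a nitrile ylide to a cyano group.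

The saddle point and the minima on both sides were optimised at B3LYP-D3(BJ)/def2-SVP in the gas phase, and every other level is a single point on those geometries. How high is the saddle point, then, and what does each single point give on those very structures?

Energies are given in electronic energy at B3LYP-D3(BJ)/def2-SVP in the gas phase and a barrier is counted from the separated molecules, unless something else is named. The calculation finds a barrier of 5.4 kcal/mol in electronic energy above the separated molecules at B3LYP-D3(BJ)/def2-SVP in the gas phase. A second basis set with the same name in front brings a barrier of 4.3 kcal/mol in electronic energy above the separated molecules at B3LYP-D3(BJ)/6-31G(d)//B3LYP-D3(BJ)/def2-SVP in the gas phase. Another name on the first basis set brings a barrier of 5.0 kcal/mol in electronic energy above the separated molecules at PBE0-D3(BJ)/def2-SVP//B3LYP-D3(BJ)/def2-SVP in the gas phase. Next comes a pair under one further name, with a barrier of 7.2 kcal/mol in electronic energy above the separated molecules at M06-2X/6-31G(d)//B3LYP-D3(BJ)/def2-SVP in the gas phase and a barrier of 8.0 kcal/mol in electronic energy above the separated molecules at M06-2X/6-311+G(d,p)//B3LYP-D3(BJ)/def2-SVP in the gas phase. The series closes with a barrier of 7.8 kcal/mol in electronic energy above the separated molecules at ωB97X-D/def2-SVP//B3LYP-D3(BJ)/def2-SVP in the gas phase.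

What about the far end of the path, the ring against the two starting molecules? In the same order, the series opens with a reaction energy that comes to -67.2 kcal/mol in electronic energy between the separate, relaxed molecules of the two sides at B3LYP-D3(BJ)/def2-SVP in the gas phase. Next stand a reaction energy that comes to -69.0 kcal/mol in electronic energy between the separate, relaxed molecules of the two sides at B3LYP-D3(BJ)/6-31G(d)//B3LYP-D3(BJ)/def2-SVP in the gas phase and a reaction energy that comes to -77.4 kcal/mol in electronic energy between the separate, relaxed molecules of the two sides at PBE0-D3(BJ)/def2-SVP//B3LYP-D3(BJ)/def2-SVP in the gas phase. The pair comes to a reaction energy that comes to -72.5 kcal/mol in electronic energy between the separate, relaxed molecules of the two sides at M06-2X/6-31G(d)//B3LYP-D3(BJ)/def2-SVP in the gas phase and a reaction energy that comes to -67.8 kcal/mol in electronic energy between the separate, relaxed molecules of the two sides at M06-2X/6-311+G(d,p)//B3LYP-D3(BJ)/def2-SVP in the gas phase. The closing entry is a reaction energy that comes to -75.2 kcal/mol in electronic energy between the separate, relaxed molecules of the two sides at ωB97X-D/def2-SVP//B3LYP-D3(BJ)/def2-SVP in the gas phase.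

Now back to the barrier: how far does each single point stand from the geometry's own level? Beginning with the change of basis set, in electronic energy in the gas phase, the change from B3LYP-D3(BJ)/def2-SVP to B3LYP-D3(BJ)/6-31G(d)//B3LYP-D3(BJ)/def2-SVP lowers the barrier, counted from the separated molecules, by 1.1 kcal/mol. For the next name on the list, in electronic energy in the gas phase, the change from B3LYP-D3(BJ)/def2-SVP to PBE0-D3(BJ)/def2-SVP//B3LYP-D3(BJ)/def2-SVP moves the barrier, counted from the separated molecules, by 0.4 kcal/mol: the two values count as about the same. As for the first of the pair, in electronic energy in the gas phase, the change from B3LYP-D3(BJ)/def2-SVP to M06-2X/6-31G(d)//B3LYP-D3(BJ)/def2-SVP raises the barrier, counted from the separated molecules, by 1.8 kcal/mol. For its second member, in electronic energy in the gas phase, the change from B3LYP-D3(BJ)/def2-SVP to M06-2X/6-311+G(d,p)//B3LYP-D3(BJ)/def2-SVP raises the barrier, counted from the separated molecules, by 2.6 kcal/mol. Finally, in electronic energy in the gas phase, the change from B3LYP-D3(BJ)/def2-SVP to ωB97X-D/def2-SVP//B3LYP-D3(BJ)/def2-SVP raises the barrier, counted from the separated molecules, by 2.4 kcal/mol.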